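Which bonds have to be made and which broken when `C[c:9]1[n:11][n:3][cH:8][n:2][n:7]1.Br[C:4]#[CH:6]>>C[C@:9]12[N:11]=[N:3][C@H:8]([N:2]=[N:7]1)[CH:6]=[C:4]2Br` is read from left to right, and what is each molecule on the two sides?

As drawn, from left to right, this step is a Diels-Alder reaction of an azine with an alkyne.

Two bonds have to be made, C9-C4 and C8-C6, and no bond has to be broken outright. On the left stands `C[c:9]1[n:11][n:3][cH:8][n:2][n:7]1`, a six-membered ring of two carbons and four nitrogens. Its atoms run C9, N11, N3, C8, N2, N7 round the ring; C9 carries a methyl group and C8 a hydrogen. Its partner `[CH:6]#[C:4]Br` is an alkyne of two carbons, with C4 carrying the bromine and C6 a hydrogen. On the right stands a single bicyclic molecule, `C[C@:9]12[N:7]=[N:2][C@H:8]([CH:6]=[C:4]1Br)[N:3]=[N:11]2`, with C9 and C8 as its bridgeheads, joined by three bridges of two atoms each: N11-N3, N7-N2 and C4-C6. The triple bond C4-C6 drops to a double bond. C9-N7, C9-N11, N2-C8 and N3-C8 each drop to a single bond. N7-N2 and N11-N3 each rise to a double bond. In the product C9 is bonded to the methyl carbon, N7, N11 and C4, and C8 to its hydrogen, N2, N3 and C6.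

Each reaction energy is taken between the separate, relaxed molecules of the two sides; all energies are electronic energies in the gas phase; the geometries come from B3LYP-D3(BJ)/def2-SVP and stay the same at both levels. This step's reaction energy reads -45.3 kcal/mol at B3LYP-D3(BJ)/def2-SVP and -40.8 kcal/mol at B3LYP-D3(BJ)/def2-TZVP; the shift is +4.5 kcal/mol. Within the class, over 182 counted steps, the shift has its median at +5.2 kcal/mol; +4.1 kcal/mol to +6.1 kcal/mol holds eight of ten; this step is among those counted and lies inside that span. For a further step of this class, its reaction energy at B3LYP-D3(BJ)/def2-SVP plus 5.2 kcal/mol stands for the one at B3LYP-D3(BJ)/def2-TZVP; 1.1 kcal/mol is the margin (how far that span reaches from its median); the margin is on the shift between the two levels alone, not on how accurate either level is. Worked on this step, -45.3 kcal/mol plus 5.2 kcal/mol makes -40.1 kcal/mol, where B3LYP-D3(BJ)/def2-TZVP gives -40.8 kcal/mol; the two values lie 0.7 kcal/mol apart, inside the margin; the rule aside, 4.5 kcal/mol separates the value at B3LYP-D3(BJ)/def2-SVP from the value at B3LYP-D3(BJ)/def2-TZVP.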